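Study notes, one step, structures before anything else. Groups at the reacting atoms, as drawn in `C[C:5](/[CH:9]=[C:8](/c1cccc(Cl)c1)[CH:7]=[CH2:2])=[C:6]=O>>C[C:5]1=[CH:9][C:8](c2cccc(Cl)c2)=[CH:7][CH2:2][C:6]1=O`: C6 is the central carbon of the ketene, doubly bonded to oxygen on one side and to C5 on the other. C5 carries a methyl group. C9 and C7 carry one hydrogen each. C8 carries a chlorophenyl ring, with the chlorine meta to the point of attachment. C2 is a methylene end with two hydrogens and no other group.

The step drawn here, read from left to right, is a six-electron ring closure of a dienylketene to a cyclohexa-2,4-dienone.

Walking along the open chain of `[CH2:2]=[CH:7]/[C:8](=[CH:9]\[C:5](C)=[C:6]=O)c1cccc(Cl)c1` from the methylene end, I pass C2, C7, C8, C9, C5 and C6: six carbons in a row. The drawn double bonds lie between C2 and C7, between C8 and C9, and between C5 and C6, with the carbon-oxygen double bond beyond C6. In `C[C:5]1=[CH:9][C:8](c2cccc(Cl)c2)=[CH:7][CH2:2][C:6]1=O` the two ends of that chain are joined. C6-C2 forms, so a ring closes. As drawn, the product ring has six atoms, all carbon: C5, C9, C8, C7, C2 and C6. That is the one new bond of the step, and no bond breaks.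

Everything else is a shift of double bonds along the chain. C7-C2 drops to a single bond. C9-C8 drops to a single bond. C6-C5 drops to a single bond. C5-C9 rises to a double bond. C8-C7 rises to a double bond. The carbon-oxygen bond is drawn double on both sides, and C6 ends up as a ring ketone carbon.

Now the groups again, this time in the product. The methyl group is still on C5, which is bonded to C6 on one side of the ketone carbon. C2, still a methylene with two hydrogens, is bonded to C6 on the other side. The chlorophenyl ring is still on C8, between C9 and C7, and these two keep their single hydrogens. No hydrogen moves in this step. No bond of the methyl group or of the chlorophenyl ring stands among the bonds that change.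

A bond's progress is the share made of its change in Wiberg bond order from end to end of the path; the energies, electronic, in the gas phase, at B3LYP-D3(BJ)/def2-SVP, count from the minimum at the reactant end of the path. The step has a barrier of 6.3 kcal/mol and a reaction energy of -33.1 kcal/mol. The saddle point in numbers: C6-C2 2.23 Å (bond order 0.26). 25%: so far the forming bond has come at the saddle point; over 94 steps of the class, computed alike, the median is 28%, and the middle eight tenths run from 25% to 29%: this step lies at the lower edge of that span, within a point of its end. Halved at the median of their reaction energies, -28.2 kcal/mol, these steps show a median of 27% at the saddle points of the more downhill half and of 28% in the other half: within a point of each other: in this class the two halves do not part; this step is of the more downhill half. Over 87 classes computed alike the classes' saddle points lie at a median of 27% in the most downhill third of the classes, by their median reaction energies (-107.9 kcal/mol to -31.5 kcal/mol), of 39% in the middle third and of 51% in the third at the uphill end (-9.5 kcal/mol to +39.7 kcal/mol); this step's class, at -28.2 kcal/mol, stands in the middle third; for related steps textbooks know this direction, the more downhill the earlier the saddle point, as the Hammond postulate. On a next step of this step's class allow for 3 points to either side of the class's median: eight of ten or more of its steps lie within that.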